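As drawn, the reaction joins a chlorinated diene and an aromatic aldehyde: `Cl/[CH:8]=[CH:1]/[CH:5]=[CH2:9].Clc1ccccc1[CH:7]=[O:4]>>Clc1ccccc1[C@@H:7]1[CH2:9][CH:5]=[CH:1][C@H:8](Cl)[O:4]1`. The four-carbon chain of the diene `[CH2:9]=[CH:5]/[CH:1]=[CH:8]/Cl` runs C8, C1, C5, C9. Its chlorine sits on the terminal carbon C8, which also keeps one hydrogen, and the other terminus, C9, is a methylene end. In the aldehyde `[O:4]=[CH:7]c1ccccc1Cl` the carbonyl carbon C7 bears one hydrogen and the aromatic ring, and the chlorine of that ring stands on the carbon next to the one attached to C7. O4 is bound to C7 alone.

Each of the four paths closes a six-membered ring through two new bonds, and the paths differ in which ends pair up. In the two meta paths the new bonds are C9-C7 and C8-O4, and the chlorine-bearing carbon ends up attached to the ring oxygen: `Clc1ccccc1[C@@H:7]1[CH2:9][CH:5]=[CH:1][C@H:8](Cl)[O:4]1` for endo meta and `Clc1ccccc1[C@H:7]1[CH2:9][CH:5]=[CH:1][C@H:8](Cl)[O:4]1` for exo meta. In the two ortho paths the new bonds are C8-C7 and C9-O4, and C7 and C8 end up as neighbours: `Clc1ccccc1[C@@H:7]1[O:4][CH2:9][CH:5]=[CH:1][C@H:8]1Cl` for exo ortho and `Clc1ccccc1[C@H:7]1[O:4][CH2:9][CH:5]=[CH:1][C@H:8]1Cl` for endo ortho. In each product C5-C1 rises to a double bond, and C8-C1, C5-C9 and C7-O4 drop to single bonds. Each pairing comes in an endo and an exo form.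

The forecaster reasoned that the chlorine on C8 would donate a lone pair into the diene and make C9 the most nucleophilic end. It reasoned that the aldehyde would be electrophilic at C7, so that C9 should make the natural contact with C7 and C8 should close onto the oxygen. The forecaster expected that both meta paths would lie below both ortho paths. The forecaster argued that the ortho paths would ask the less nucleophilic C8 to attack C7, and that they would bring the ortho-chlorophenyl group and the chlorine of the diene onto neighbouring carbons. The forecaster expected that the endo meta path would lie below the exo meta path, since contact between the aryl ring and the diene should help there. The forecaster expected that the exo ortho path would lie below the endo ortho path, and that the endo ortho path would be the highest of the four, since the endo geometry should force the aryl group and the chlorine on C8 together.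

The setting, unless another is named: electronic energy, ωB97M-V/def2-TZVP//B3LYP-D3(BJ)/def2-SVP, the gas phase, with a barrier measured from the separated molecules. On the order of the four barriers: the blind forecast that the barriers would rise in the order the endo meta path, the exo meta path, the exo ortho path and the endo ortho path does not hold: in rising order of the barrier in electronic energy above the separated molecules at ωB97M-V/def2-TZVP//B3LYP-D3(BJ)/def2-SVP in the gas phase: the endo meta path, 21.8 kcal/mol; the exo meta path, 24.3 kcal/mol; the endo ortho path, 25.8 kcal/mol; the exo ortho path, 27.2 kcal/mol.

The transition states come next, path by path, each with its reacting atoms in a ring of six atoms. By bond order is meant the Wiberg bond order in the IAO basis, at B3LYP-D3(BJ)/def2-SVP. Take the meta pair. C9-C7 has made 49% of its change in bond order at the transition state of the endo meta path, and C8-O4 has made 36% of its change in bond order. On average the two forming bonds stand at 42% of their change in bond order, with a synchronicity of 0.85 at the transition state of the endo meta path. The exo partner has the same two new bonds: C9-C7 has made 47% of its change in bond order at the transition state of the exo meta path, and C8-O4 has made 37% of its change in bond order. On average the two forming bonds stand at 42% of their change in bond order, with a synchronicity of 0.88 at the transition state of the exo meta path. In the ortho pair the new bonds are C8-C7 and C9-O4. C8-C7 has made 39% of its change in bond order at the transition state of the exo ortho path, and C9-O4 has made 48% of its change in bond order. On average the two forming bonds stand at 44% of their change in bond order, with a synchronicity of 0.90 at the transition state of the exo ortho path. The endo ortho structure completes the set: C8-C7 has made 38% of its change in bond order at the transition state of the endo ortho path, and C9-O4 has made 49% of its change in bond order. On average the two forming bonds stand at 43% of their change in bond order, with a synchronicity of 0.87 at the transition state of the endo ortho path. The transition state is central in all four paths.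

The calculation then speaks to the choice within the meta pair. The endo meta path is favoured over the exo meta path, of the paths computed: the barrier in electronic energy above the separated molecules at ωB97M-V/def2-TZVP//B3LYP-D3(BJ)/def2-SVP in the gas phase of the endo meta path lies 2.5 kcal/mol below that of the exo meta path. Set against the ortho paths, the barrier in electronic energy above the separated molecules at ωB97M-V/def2-TZVP//B3LYP-D3(BJ)/def2-SVP in the gas phase of the endo meta path lies 4.0 kcal/mol below that of the endo ortho path, and the barrier in electronic energy above the separated molecules at ωB97M-V/def2-TZVP//B3LYP-D3(BJ)/def2-SVP in the gas phase of the endo meta path lies 5.4 kcal/mol below that of the exo ortho path. The series has a range of 5.4 kcal/mol between the lowest and the highest value of the barrier in electronic energy above the separated molecules at ωB97M-V/def2-TZVP//B3LYP-D3(BJ)/def2-SVP in the gas phase in the series.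

Beside these barriers stand a barrier on the endo meta path of 17.1 kcal/mol in electronic energy above the separated molecules at B3LYP-D3(BJ)/def2-SVP in the gas phase and a barrier on the exo meta path of 19.4 kcal/mol in electronic energy above the separated molecules at B3LYP-D3(BJ)/def2-SVP in the gas phase. For the ortho pair there are a barrier on the exo ortho path of 21.1 kcal/mol in electronic energy above the separated molecules at B3LYP-D3(BJ)/def2-SVP in the gas phase and a barrier on the endo ortho path of 19.6 kcal/mol in electronic energy above the separated molecules at B3LYP-D3(BJ)/def2-SVP in the gas phase.

Now the reaction energies. The meta products come with a reaction energy of -26.6 kcal/mol in electronic energy between the separate, relaxed molecules of the two sides at ωB97M-V/def2-TZVP//B3LYP-D3(BJ)/def2-SVP in the gas phase on the endo meta path and a reaction energy of -31.2 kcal/mol in electronic energy between the separate, relaxed molecules of the two sides at ωB97M-V/def2-TZVP//B3LYP-D3(BJ)/def2-SVP in the gas phase on the exo meta path. The ortho products come with a reaction energy of -25.5 kcal/mol in electronic energy between the separate, relaxed molecules of the two sides at ωB97M-V/def2-TZVP//B3LYP-D3(BJ)/def2-SVP in the gas phase on the exo ortho path and a reaction energy of -26.5 kcal/mol in electronic energy between the separate, relaxed molecules of the two sides at ωB97M-V/def2-TZVP//B3LYP-D3(BJ)/def2-SVP in the gas phase on the endo ortho path. Does the reaction energy go along with the barrier here?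

Among the four paths, in three of the four pairs that differ in both, the lower barrier in electronic energy above the separated molecules at ωB97M-V/def2-TZVP//B3LYP-D3(BJ)/def2-SVP in the gas phase goes with the lower reaction energy between the separate, relaxed molecules of the two sides, in the other one with the higher; in two further pairs the barrier differs though the reaction energy does not.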